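`C[Si-:1](C)[S@@H+:7]CCc1cccc(F)c1`

Si1-H7 forms and S7-H7 breaks. Those are the two bonds this step has to deliver, and a careful reader checks that claim against the drawing: `C[Si-:1](C)[S@@H+:7]CCc1cccc(F)c1>>C[SiH:1](C)[S:7]CCc1cccc(F)c1`. As drawn, from left to right, this step is a shift of a hydrogen from sulfur to silicon in the Lewis adduct of a silylene with a single thiol molecule, the second half of the insertion into the S-H bond, computed in the gas phase.

Read the left side atom by atom. Si1 carries two methyl groups and a formal negative charge. S7 carries a formal positive charge, the hydrogen H7 and a two-carbon chain, and that chain ends in a benzene ring with a fluorine on it. Si1 and S7 are bonded to each other. Now read the right side the same way. The former H7 is bonded to Si1, S7 keeps its chain and its bond to Si1, and both formal charges are gone. The two methyl groups on Si1 stay where they were drawn, and nothing on the chain or the fluorinated ring is drawn as changing. So the whole drawn change is the place of H7, which moves between two atoms that are already neighbours.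

A claim of that kind needs numbers, and numbers need terms. Unless something else is named, an energy here is an electronic energy at B3LYP-D3(BJ)/def2-SVP in the gas phase and a barrier is counted from the minimum at the reactant end of the path. By bond order is meant the Wiberg bond order in the IAO basis, by charge the IAO charge.

Where does H7 stand between Si1 and S7 in the stretch where the bonds change? Once 26% of the stretch of the path in which the bonds change lies behind, the electronic energy at B3LYP-D3(BJ)/def2-SVP in the gas phase has come to 4.8 kcal/mol above the minimum at the reactant end of the path; Si1-H7 measures 2.09 Å (bond order 0.15), S7-H7 measures 1.39 Å (0.81).

H7 remains the atom to watch. Where, then, does the transition state lie? The transition state lies at 69% of the stretch of the path in which the bonds change. Does that place make it early or late? Early or late is judged here by the bond orders: on average the two forming and breaking bonds have come 60% of their way at the transition state (early under 40%, late over 60%), which makes it central; the place on the way, in per cent of the stretch, is a second measure.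

A place on a path is one thing and a height another. How high is the saddle point? In the calculation the climb comes to a barrier of 6.9 kcal/mol above the minimum at the reactant end of the path, in electronic energy at B3LYP-D3(BJ)/def2-SVP in the gas phase. The other figure to hold beside it is a barrier of 11.5 kcal/mol above the minimum at the reactant end of the path, in electronic energy at ωB97M-V/def2-TZVP//B3LYP-D3(BJ)/def2-SVP in the gas phase. The path has a single stage.

A sceptic still wants to see the other side of the saddle point. What do Si1-H7 and S7-H7 measure there, and what bond orders do they carry? Once 92% of the stretch of the path in which the bonds change lies behind, the electronic energy at B3LYP-D3(BJ)/def2-SVP in the gas phase has come to 2.6 kcal/mol above the minimum at the reactant end of the path; Si1-H7 measures 1.52 Å (bond order 0.80), S7-H7 measures 1.99 Å (0.14). At 92% of that stretch the path is not yet at its end: the energy there lies 58.9 kcal/mol above the minimum at the product end of the path. The step has a reaction energy that comes to -56.3 kcal/mol between the minima at the two ends of the path, in electronic energy at B3LYP-D3(BJ)/def2-SVP in the gas phase.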